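In `CC(C)(C)[C:5]#[N+:6][S-:2].CS[CH:1]=[CH2:3]>>CS[C@@H:1]1[S:2][N:6]=[C:5](C(C)(C)C)[CH2:3]1` the bonds you have to make are C5-C3 and S2-C1, and the bonds that have to give way are C5-N6 and C3-C1. The step drawn here, read from left to right, is a 1,3-dipolar cycloaddition of a nitrile sulfide to an alkene.

What are the two molecules? On the left you have `CC(C)(C)[C:5]#[N+:6][S-:2]`, a chain of C5, N6 and S2. C5 carries a tert-butyl group and is triple-bonded to N6. N6 bears the formal positive charge, and S2 bears the formal negative charge. The partner is `[CH2:3]=[CH:1]SC`. Its C1 and C3 are joined by a double bond. C1 carries one hydrogen and a methylthio group, and C3 is a terminal methylene carbon with two hydrogens.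

Which atom meets which? Read the labels and you see that C5, the carbon with the tert-butyl group, meets the methylene carbon C3. S2 meets C1, the carbon with the methylthio group. C5-C3 is a new bond, and S2-C1 is a new bond.

Is any bond lost outright? The drawing says no. C5-N6 drops to a double bond, and C3-C1 drops to a single bond. N6 and S2 are joined on both sides of the arrow.

And what do you get? The product `CS[C@H:1]1[CH2:3][C:5](C(C)(C)C)=[N:6][S:2]1` holds a new five-membered ring, and none of its atoms has a formal charge. C1 is now a stereocentre bearing the methylthio group and S2, while C3 is a ring methylene between C1 and C5.

Counted from the complex of the two partners: electronic energies, gas phase, geometries from B3LYP-D3(BJ)/def2-SVP throughout. Counted from the separated molecules this step's barrier at M06-2X/def2-TZVP is 8.0 kcal/mol: the two first bind to a complex 8.3 kcal/mol below them, and it is from that complex that the climb to the saddle point starts; so the barriers here count from it. Between M06-2X/def2-TZVP and ωB97M-V/def2-TZVP this step's barrier moves by -0.2 kcal/mol: from 16.3 kcal/mol to 16.1 kcal/mol. The 667 steps of its class computed alike show -0.9 kcal/mol in the median for that change, eight of ten between -1.5 kcal/mol and -0.3 kcal/mol: this step lies over the upper end of that span. The barrier at M06-2X/def2-TZVP with the class's median added came within 0.6 kcal/mol of the barrier at ωB97M-V/def2-TZVP in eight of ten or more of these steps: allow for as much on a next step of the class. On this step itself 16.3 kcal/mol with the median added gives 15.4 kcal/mol, 0.7 kcal/mol from the 16.1 kcal/mol at ωB97M-V/def2-TZVP: outside that allowance; with nothing added the two barriers lie 0.2 kcal/mol apart; this step is itself among the 667 steps counted.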